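Here is the step, substrate and catalyst side by side: `C[C:1](c1csc(NC(=O)[C@H]2CNCC[NH:8]2)n1)=[O:3].[IrH+:5]<-1<-2<-3<-4<-5([N:2](CC[NH2:6]5)S(=[O:9])(=O)C)<-[c]5([c]1([c-]2([c]3([c]54C)C)C)C)C>>C[C@@H:1](c1csc(NC(=O)[C@H]2CNCC[NH:8]2)n1)[OH:3].[Ir+:5]<-1<-2<-3<-45([NH:6]CC[N:2]5S(C)(=O)=[O:9])<-[c-]5([c]4(C)[c]1([c]3([c]52C)C)C)C`

Behind both energies and geometries stands OrbMol v2, a neural network potential.

Take the substrate, beginning at its far end, in the piperazine ring. H8 sits on the ring nitrogen next to the stereocentre, and that stereocentre carries a carboxamide. The amide nitrogen leads on to a thiazole ring, with sulfur and nitrogen in the ring, and the thiazole carries an acetyl group at the carbon next to its ring nitrogen. There C1 bears a methyl group and the carbonyl oxygen O3, and at C1 the walk leaves the substrate for the metal. Ir5 holds the hydride H5, the amine nitrogen N6 with its proton H6, and the sulfonamide nitrogen N2, whose sulfur carries O9 and a methyl group. A chain of carbons joins N2 and N6 and completes a ring with Ir5.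

The ligands on Ir5 at the start include pentamethylcyclopentadienyl and a mesylated ethylenediamine. The whole is neutral, as the charges drawn on the metal and on its ring cancel.

What happens here is the reduction of a carbonyl group by an iridium hydride and the amine bound beside it.

As drawn, C1-H5 and O3-H6 form, and Ir5-H5 and N6-H6 break.

The drawing leaves several things open. Do the substrate and the iridium complex stay together before and after the step? How far has each hydrogen travelled at the top of the barrier, and which transfer leads? How straight are their paths? Does the carbonyl stretch along the way? Does the metal tighten its grip on N6 and N2? And does H8 stay near O9 throughout?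

At the start and at the end the two drawn molecules make up a single complex.

Take the hydride now. Ir5-H5 moves from 1.59 Å in the reactant form to 1.88 Å at the saddle. C1-H5 goes from 1.24 Å at the saddle point to 1.10 Å in the product form.

Then comes the proton. In the reactant form N6-H6 is 1.02 Å, at the transition state 1.18 Å. O3-H6 is 0.97 Å in the product form.

The hydride still bridges metal and carbon at the transition state, nearer to carbon, while the proton is on the move. No length is given for O3-H6 at the saddle, where the method is less sure. At the saddle point the angle Ir5-H5-C1 comes to 151°, and at the transition state the angle N6-H6-O3 comes to 165°.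

On the substrate side, O3-C1 is 1.22 Å in the reactant form, 1.33 Å at the saddle point and 1.42 Å in the product form. Around the metal, Ir5-N6 is 2.16 Å in the reactant form, 2.10 Å at the saddle and 1.95 Å in the product form, and Ir5-N2 goes from 2.13 Å through 2.11 Å in the transition structure to 2.06 Å. Back at the piperazine end of the substrate, H8···O9 is 2.0 Å in the reactant form, 2.1 Å in the transition state and 2.0 Å in the product form.

OrbMol v2 was fitted to ωB97M-V/def2-TZVPD; a small network taught at that level on similar steps corrected its electronic energies.

Now for the energies.

Barriers count from the starting minimum, as gas-phase electronic energy.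

The step has to clear a 19.3 kcal/mol barrier.

The barrier counts from a single conformer and arrangement of the partners, and a lower one is not ruled out.

The step ends 1.8 kcal/mol above its start. It also carries a return barrier of 17.5 kcal/mol. Zero-point energy is left out of the electronic energies.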